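Look at the reaction as drawn, `C1N(c2c[n:9]cc3n2ccn3)CCNC1.N(C([CH2:7][Cl:5])=O)C>>C1NCCN(C1)c1n2c(c[n+:9](c1)[CH2:7]C(=O)NC)ncc2.[Cl-:5]`, and begin with what sits around the reacting atoms. Take the chloroacetamide. C7 is a methylene carbon, and it carries Cl5 on one side and the carbonyl carbon of an amide on the other; the amide nitrogen bears a methyl group. Now the substrate. It is two fused rings, one of five atoms and one of six, and the six-membered ring carries a piperazine ring on one of its carbons. What does N9 have around it? Two ring carbons, each bearing one hydrogen, and nothing else: N9 has no substituent of its own. One of those two neighbours is bonded to the carbon with the piperazine ring, the other to a fusion carbon of the two rings.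

The step is an SN2 attack on an alkyl halide by a pyridine-type nitrogen.

Which bonds change? Two: N9-C7 forms and C7-Cl5 breaks, in the same step. In the product, N9 bears a plus sign and chlorine stands alone as chloride. What do these two bonds look like at the saddle point? Take the lengths. In the reactant, you see C7-Cl5 at 1.79 Å at the path's start. The saddle point has lengths of 1.95 Å for N9-C7 and 2.33 Å for C7-Cl5 at the saddle point. In the product, you see N9-C7 at 1.48 Å at the product end of the path.

Now a second measure. Wiberg bond orders and charges stem from GFN2-xTB. How far has each bond changed at the transition state? You read a bond order of 0.39 for N9-C7 in the transition state and a bond order of 0.48 for C7-Cl5. Which partner gives up charge? In the calculation, the substrate has given up charge at the saddle point, and the chloroacetamide has taken up charge at the saddle point.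

Now the height of the step. Behind the energies and coordinates stands OrbMol v2 (a neural network potential). Numbers mean gas-phase free energy (Grimme's treatment of low modes, at 298 K and 1 atm), counted from the complex of the two partners, where nothing else is named. How high is it, then? The calculation gives the step a barrier of 33.6 kcal/mol. The barrier belongs to one initial conformer. The potential aims to copy ωB97M-V/def2-TZVPD.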